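Let us read the groups off the drawing, on and next to the reacting atoms: `C[Si](C)(C)C[C:4]1=[C:6](C)[C:10](=[O:1])[C:8](=[O:7])[O:2]1>>C[Si](C)(C)C[C:4]([C:6](C)=[C:10]=[O:1])=[O:2].[C-:8]#[O+:7]`. The step drawn here, read from left to right, is a loss of carbon monoxide from a furan-2,3-dione to an alpha-oxoketene. What is the reactant? `C[C:6]1=[C:4](C[Si](C)(C)C)[O:2][C:8](=[O:7])[C:10]1=[O:1]` is a five-membered ring holding one oxygen atom. What sits on that ring? C4 carries a trimethylsilylmethyl group and is bonded to the ring oxygen O2, and C6 carries a methyl group, with a carbon-carbon double bond between C4 and C6. Beside C6 you find C10, a carbonyl carbon bearing O1. Beside C10 stands C8, a second carbonyl carbon, which bears O7 and closes the ring to O2. And the product side? You have two molecules there. `C[C:6](=[C:10]=[O:1])[C:4](=[O:2])C[Si](C)(C)C` is an open chain with a ketone at C4, whose oxygen is O2, and a ketene unit running through C6, C10 and O1. `[C-:8]#[O+:7]` is carbon monoxide, made of C8 and O7. Which bonds are gone? O2-C8 breaks and C8-C10 breaks. Which are new? No two atoms are joined here that were apart in the reactant. Among the bonds that remain, C6-C4 drops to a single bond, O2-C4 rises to a double bond and C10-C6 rises to a double bond. C8-O7 is drawn as a triple bond, with a formal negative charge on C8 and a formal positive charge on O7. Electronic energies in the gas phase are used throughout; both levels are run on one set of geometries, from B3LYP-D3(BJ)/def2-SVP; a reaction energy is the difference between the separate, relaxed molecules of the two sides. From B3LYP-D3(BJ)/def2-SVP to ωB97M-V/def2-TZVP this step's reaction energy goes from 23.6 kcal/mol to 16.6 kcal/mol: the reaction energy shifts by -7.0 kcal/mol. For this class (350 counted steps), shifts run from -8.7 kcal/mol to -6.3 kcal/mol in eight cases of ten, with a median of -8.0 kcal/mol; this step is among those counted and lies inside that span. As to a further step of the class, take 8.0 kcal/mol off the value at B3LYP-D3(BJ)/def2-SVP, and the result estimates its reaction energy at ωB97M-V/def2-TZVP; the margin is 1.7 kcal/mol (how far the span above reaches from its median); what the margin covers is the shift's spread among the counted steps, not the error of either level. This step by the rule: 23.6 kcal/mol less 8.0 kcal/mol comes to 15.6 kcal/mol, where ωB97M-V/def2-TZVP gives 16.6 kcal/mol; the difference, 1.0 kcal/mol, is inside the margin.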